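The structures as drawn, `FC(F)(F)/[CH:3]=[CH:4]/[CH:8]=[CH2:5].O=C1C=CC(=O)[CH:6]=[C:1]1F>>O=C1C=CC(=O)[C@@H:6]2[C@@H:3](C(F)(F)F)[CH:4]=[CH:8][CH2:5][C@:1]12F`, place a trifluoromethyl group on C3, one end of the diene, and leave the other end, C5, an unsubstituted methylene. On the ring partner, C1 carries a fluorine and C6 a hydrogen, and each is bonded to a carbonyl carbon of the ring. The bonds C5-C1 and C3-C6 form and a new six-membered ring closes. C8-C4 rises to a double bond, while C4-C3, C5-C8 and C1-C6 each drop to a single bond. As drawn, from left to right, this step is a Diels-Alder reaction. The saddle point of this path is exo.

The forecaster judged both partners to be poor in electrons. The polarization that normally lowers such a barrier would then be weak, and the barrier should stand noticeably above that of the parent diene with the same quinone. The fluorine on C1 was thought to add to this, since C5 would have to attack a carbon already carrying a fluorine and a carbonyl neighbour. The forecaster reasoned that the reaction should stay clearly downhill, as two pi bonds become two sigma bonds. It expected less release than in a simple case, since the quinone would lose the conjugation of the reacting double bond with its carbonyls.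

Barriers are counted from the separated molecules; unless something else is named they are given in electronic energy, in the gas phase, at ωB97M-V/def2-TZVP//B3LYP-D3(BJ)/def2-SVP. The calculation finds a barrier in electronic energy above the separated molecules at ωB97M-V/def2-TZVP//B3LYP-D3(BJ)/def2-SVP in the gas phase that comes to 21.6 kcal/mol. On the height of this climb, the blind forecast of 22.0 kcal/mol for the barrier in electronic energy above the separated molecules at ωB97M-V/def2-TZVP//B3LYP-D3(BJ)/def2-SVP in the gas phase came out 0.4 kcal/mol too high, which counts as a hit.

Started from the minimum at the reactant end of the path, the same saddle point has a barrier in electronic energy above the complex of the two partners at ωB97M-V/def2-TZVP//B3LYP-D3(BJ)/def2-SVP in the gas phase that comes to 25.2 kcal/mol. Between the two zeros, counted from the complex of the two partners the barrier in electronic energy at B3LYP-D3(BJ)/def2-SVP in the gas phase is 6.3 kcal/mol higher than counted from the separated molecules. Keep basis-set superposition in mind: with a double-zeta basis, partners that sit close use each other's basis functions, so the complex and the saddle point both come out a few kcal/mol too low relative to the separated molecules.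

The next question is the level of theory. Keeping the structures of the saddle point and of the minima on both sides as B3LYP-D3(BJ)/def2-SVP gave them, the barrier in electronic energy above the separated molecules in the gas phase is 14.4 kcal/mol at B3LYP-D3(BJ)/def2-SVP, 18.4 kcal/mol at M06-2X/6-311+G(d,p), 12.7 kcal/mol at PBE0-D3(BJ)/def2-SVP, 24.1 kcal/mol at ωB97X-D/def2-TZVP and 21.6 kcal/mol at ωB97M-V/def2-TZVP. Read as shifts, set against B3LYP-D3(BJ)/def2-SVP, M06-2X/6-311+G(d,p)//B3LYP-D3(BJ)/def2-SVP raises the barrier, counted from the separated molecules, by 4.0 kcal/mol, both in electronic energy in the gas phase, and set against B3LYP-D3(BJ)/def2-SVP, ωB97X-D/def2-TZVP//B3LYP-D3(BJ)/def2-SVP raises the barrier, counted from the separated molecules, by 9.7 kcal/mol, both in electronic energy in the gas phase. For the remaining functional, set against B3LYP-D3(BJ)/def2-SVP, PBE0-D3(BJ)/def2-SVP//B3LYP-D3(BJ)/def2-SVP lowers the barrier, counted from the separated molecules, by 1.7 kcal/mol, both in electronic energy in the gas phase.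

The step closes with a reaction energy of -40.6 kcal/mol in electronic energy between the minima at the two ends of the path at ωB97M-V/def2-TZVP//B3LYP-D3(BJ)/def2-SVP in the gas phase. It also carries a reaction energy of -36.2 kcal/mol in electronic energy between the minima at the two ends of the path at B3LYP-D3(BJ)/def2-SVP in the gas phase. The two sides have a reaction energy of -44.4 kcal/mol in electronic energy between the separate, relaxed molecules of the two sides at ωB97M-V/def2-TZVP//B3LYP-D3(BJ)/def2-SVP in the gas phase. The blind forecast of -31.0 kcal/mol for the reaction energy in electronic energy between the separate, relaxed molecules of the two sides at ωB97M-V/def2-TZVP//B3LYP-D3(BJ)/def2-SVP in the gas phase came out 13.4 kcal/mol too high.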